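`C[C:4](=O)[N:5](C)C[C:6](C)=[O:2]`

Let us put the bond changes on the board. N5-C6 forms, C4-O2 forms, and N5-C4 breaks. In the same step C6-O2 drops to a single bond. The reactant is `C[C:4](=O)[N:5](C)C[C:6](C)=[O:2]`. Here N5 carries a methyl group, the acetyl carbon C4, and a methylene group that leads on to the ketone carbon C6. The product is `C[C:4](=O)[O:2][C:6]1(C)C[N:5]1C`. In it N5, the methylene carbon and C6 make up a three-membered ring, and the acetyl group now hangs on O2 as an ester. What we are drawing, then, is an acetyl group handed from nitrogen to oxygen while nitrogen takes hold of the former carbonyl carbon. At the saddle point the reacting atoms N5, C4, O2 and C6 form a ring of four atoms.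

The saddle point and the minima on either side of it were optimised at B3LYP-D3(BJ)/def2-SVP, and each further level is a single point on those structures. We write two questions next to the scheme. How high is the climb out of the reactant minimum at the level of the geometries? How many kilocalories does that number move when we keep the structures and change the level?

We fix our convention at this point: energies are given in electronic energy at B3LYP-D3(BJ)/def2-SVP in the gas phase, unless something else is named, and a barrier is counted from the minimum at the reactant end of the path.

Now the barriers, in the order we wrote the levels on the board. As the calculation has it, on the geometries optimised at B3LYP-D3(BJ)/def2-SVP, the saddle point's and those of the minima on both sides, the barrier in electronic energy above the minimum at the reactant end of the path in the gas phase comes to 61.3 kcal/mol at B3LYP-D3(BJ)/def2-SVP, 61.1 kcal/mol at B3LYP/def2-SVP and 58.9 kcal/mol at M06-2X/def2-TZVP.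

The reaction energies get their own corner. For the level of the geometries we write down a reaction energy in electronic energy between the minima at the two ends of the path at B3LYP-D3(BJ)/def2-SVP in the gas phase that comes to 25.0 kcal/mol. Next to it goes a reaction energy in electronic energy between the minima at the two ends of the path at B3LYP/def2-SVP//B3LYP-D3(BJ)/def2-SVP in the gas phase that comes to 23.3 kcal/mol. The third entry is a reaction energy in electronic energy between the minima at the two ends of the path at M06-2X/def2-TZVP//B3LYP-D3(BJ)/def2-SVP in the gas phase that comes to 19.5 kcal/mol.

That leaves the shifts of the barrier against the level of the geometries. For the dispersion term, at B3LYP-D3(BJ)/def2-SVP, in electronic energy, the D3(BJ) dispersion term moves the barrier, counted from the minimum at the reactant end of the path, by 0.1 kcal/mol, which counts as about the same. For the remaining level, in electronic energy in the gas phase, the change from B3LYP-D3(BJ)/def2-SVP to M06-2X/def2-TZVP//B3LYP-D3(BJ)/def2-SVP lowers the barrier, counted from the minimum at the reactant end of the path, by 2.4 kcal/mol.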